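Look at the two molecules as drawn, and start with what stands on the reacting atoms. In `CC(C)/[CH:4]=[S+:7]/[O-:5]` the isopropyl group stands on C4, C4 is doubly bonded to S7, and S7 carries O5, with a positive charge on sulfur and a negative one on oxygen. In `CS(=O)(=O)/[CH:8]=[CH:2]/C` the double bond joins C2 and C8: C8 carries the methylsulfonyl group and C2 carries a methyl group. Each end of that double bond has a different group on it. C4 and O5 are the two ends of the chain C4, S7, O5, and each of them takes up one carbon of the double bond. The product is a ring of five atoms.

Where, then, is the fork? It lies in which carbon goes to which end. One way, C4 bonds to C2 and O5 bonds to C8, and the methylsulfonyl-bearing carbon ends up at oxygen: `CC(C)/[CH:4]=[S+:7]/[O-:5].CS(=O)(=O)/[CH:8]=[CH:2]/C>>CC(C)[C@@H:4]1[S:7][O:5][C@H:8](S(C)(=O)=O)[C@H:2]1C`. The other way, C4 bonds to C8 and O5 bonds to C2, and the methylsulfonyl-bearing carbon ends up at carbon: `CC(C)/[CH:4]=[S+:7]/[O-:5].CS(=O)(=O)/[CH:8]=[CH:2]/C>>CC(C)[C@@H:4]1[S:7][O:5][C@H:2](C)[C@H:8]1S(C)(=O)=O`. Either way, C4-S7 and C2-C8 each drop to a single bond. Each of the two ways goes by two names, endo and exo, and that gives you four paths from the same starting structures. Three things are open. How far have the new bonds come at each transition state? How high is each barrier? And what reaction energy goes with each path?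

Take the endo path with the methylsulfonyl-bearing carbon at oxygen. What do the forming bonds look like at the saddle point? The optimised structure has 2.14 Å for C4-C2 and 2.16 Å for O5-C8 at the transition state of the endo methylsulfonyl-bearing carbon at oxygen path. How far has each bond come? Here the bond orders are of Wiberg's kind, in the IAO basis, at B3LYP-D3(BJ)/def2-SVP. C4-C2 has made 43% of its change in bond order at the transition state of the endo methylsulfonyl-bearing carbon at oxygen path, and O5-C8 has made 32% of its change in bond order. The transition state of the endo methylsulfonyl-bearing carbon at oxygen path is early. And how high does that saddle point lie? From here on, barriers are counted from the separated molecules; unless something else is named they are given in electronic energy, in the gas phase, at ωB97M-V/def2-TZVP//B3LYP-D3(BJ)/def2-SVP. The calculation comes to an 18.9 kcal/mol barrier in electronic energy above the separated molecules at ωB97M-V/def2-TZVP//B3LYP-D3(BJ)/def2-SVP in the gas phase on the endo methylsulfonyl-bearing carbon at oxygen path.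

Keep the same two new bonds, C4-C2 and O5-C8, and go to the exo path. In its optimised structure you find 2.12 Å for C4-C2 and 2.13 Å for O5-C8 at the transition state of the exo methylsulfonyl-bearing carbon at oxygen path. C4-C2 has made 45% of its change in bond order, and O5-C8 has made 34% of its change in bond order. The transition state of the exo methylsulfonyl-bearing carbon at oxygen path is early. The path has a 17.9 kcal/mol barrier in electronic energy above the separated molecules at ωB97M-V/def2-TZVP//B3LYP-D3(BJ)/def2-SVP in the gas phase on the exo methylsulfonyl-bearing carbon at oxygen path.

Now cross the fork. The new bonds are C4-C8 and O5-C2, and the endo path comes up next. Its saddle point has 2.31 Å for C4-C8 and 1.95 Å for O5-C2 at the transition state of the endo methylsulfonyl-bearing carbon at carbon path. C4-C8 has made 36% of its change in bond order, and O5-C2 has made 44% of its change in bond order. The transition state of the endo methylsulfonyl-bearing carbon at carbon path is central. This path shows a 14.3 kcal/mol barrier in electronic energy above the separated molecules at ωB97M-V/def2-TZVP//B3LYP-D3(BJ)/def2-SVP in the gas phase on the endo methylsulfonyl-bearing carbon at carbon path.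

The exo path on this side of the fork makes the same two bonds. What does its saddle point look like? The computed structure has 2.32 Å for C4-C8 and 2.00 Å for O5-C2 at the transition state of the exo methylsulfonyl-bearing carbon at carbon path. C4-C8 has made 35% of its change in bond order, and O5-C2 has made 41% of its change in bond order. The transition state of the exo methylsulfonyl-bearing carbon at carbon path is early. For this path you get a 14.2 kcal/mol barrier in electronic energy above the separated molecules at ωB97M-V/def2-TZVP//B3LYP-D3(BJ)/def2-SVP in the gas phase on the exo methylsulfonyl-bearing carbon at carbon path.

How do the two paths on this side of the fork stand to each other? The barrier in electronic energy above the separated molecules at ωB97M-V/def2-TZVP//B3LYP-D3(BJ)/def2-SVP in the gas phase of the endo methylsulfonyl-bearing carbon at carbon path and that of the exo methylsulfonyl-bearing carbon at carbon path lie 0.1 kcal/mol apart, which counts as about the same. The exo methylsulfonyl-bearing carbon at carbon path and the endo methylsulfonyl-bearing carbon at carbon path lie too close to name a winner. And across the fork? Put the two remaining paths each beside a partner from the other side. In one cross pair, the barrier in electronic energy above the separated molecules at ωB97M-V/def2-TZVP//B3LYP-D3(BJ)/def2-SVP in the gas phase on the exo methylsulfonyl-bearing carbon at oxygen path, 17.9 kcal/mol, is higher than that on the endo methylsulfonyl-bearing carbon at carbon path, 14.3 kcal/mol. In the other, the barrier in electronic energy above the separated molecules at ωB97M-V/def2-TZVP//B3LYP-D3(BJ)/def2-SVP in the gas phase on the exo methylsulfonyl-bearing carbon at carbon path, 14.2 kcal/mol, is lower than that on the endo methylsulfonyl-bearing carbon at oxygen path, 18.9 kcal/mol. Over all four paths the calculation finds a range of 4.7 kcal/mol between the lowest and the highest value of the barrier in electronic energy above the separated molecules at ωB97M-V/def2-TZVP//B3LYP-D3(BJ)/def2-SVP in the gas phase in the series.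

Now the products. The calculation puts a reaction energy of -34.4 kcal/mol in electronic energy between the separate, relaxed molecules of the two sides at ωB97M-V/def2-TZVP//B3LYP-D3(BJ)/def2-SVP in the gas phase on the endo methylsulfonyl-bearing carbon at oxygen path. Next comes a reaction energy of -35.3 kcal/mol in electronic energy between the separate, relaxed molecules of the two sides at ωB97M-V/def2-TZVP//B3LYP-D3(BJ)/def2-SVP in the gas phase on the exo methylsulfonyl-bearing carbon at oxygen path. Then comes a reaction energy of -35.8 kcal/mol in electronic energy between the separate, relaxed molecules of the two sides at ωB97M-V/def2-TZVP//B3LYP-D3(BJ)/def2-SVP in the gas phase on the endo methylsulfonyl-bearing carbon at carbon path. The fourth path has a reaction energy of -38.8 kcal/mol in electronic energy between the separate, relaxed molecules of the two sides at ωB97M-V/def2-TZVP//B3LYP-D3(BJ)/def2-SVP in the gas phase on the exo methylsulfonyl-bearing carbon at carbon path. Does the reaction energy go along with the barrier here?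

Among the four paths, in every pair that differs in both, the lower barrier in electronic energy above the separated molecules at ωB97M-V/def2-TZVP//B3LYP-D3(BJ)/def2-SVP in the gas phase goes with the lower reaction energy between the separate, relaxed molecules of the two sides; in one further pair the barrier differs though the reaction energy does not.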